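`c1coc(/[N:3]=[CH:5]/[CH:7]=[N+:8]=[N-:4])c1`

Notes to self, reading the drawing: N3 is an imine nitrogen carrying a furan ring through the ring carbon next to the ring oxygen, and its other partner is C5, a carbon with one hydrogen. The reaction as drawn: `c1coc(/[N:3]=[CH:5]/[CH:7]=[N+:8]=[N-:4])c1>>c1coc(-[n:3]2[n:4][n:8][cH:7][cH:5]2)c1`. As drawn, from left to right, this step is a ring closure of an alpha-diazoimine to a 1,2,3-triazole.

The reactant is an open chain on the furan: N3 is doubly bonded to C5, C5 is singly bonded to C7, and C7 is the carbon of a diazo group, with one hydrogen of its own. In that diazo group N8 is the central nitrogen, formally positive, and N4 is the terminal one, formally negative. N3 carries no hydrogen and no formal charge. The product is a neutral five-membered ring of three nitrogens and two carbons, running N3, N4, N8, C7, C5, with the furan ring on N3. The one new bond is N3-N4, which forms between the imine nitrogen and the terminal diazo nitrogen. N3-C5 and C7-N8 drop to single bonds, and C5-C7 rises to a double bond.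

The structures are the gas-phase ones throughout, and a solvent model is laid on them in single-point calculations; barriers are told in electronic energy, at B3LYP-D3(BJ)/def2-SVP; each barrier stands above the minimum at the reactant end of the path. For this step a barrier of 9.4 kcal/mol in the gas phase stands beside one of 10.6 kcal/mol in a conductor-like polarizable continuum model of acetonitrile, and the shift is +1.2 kcal/mol. Taking the 39 counted steps of the class together, a median shift of +0.8 kcal/mol is found, and a span of +0.7 kcal/mol to +1.0 kcal/mol for eight of ten; this step belongs to those counted and lies above that span. When a further step of the class is taken up, its barrier in the gas phase plus 0.8 kcal/mol stands for the one in the conductor-like model of acetonitrile, plus or minus 0.2 kcal/mol (so far does the span reach from its median); that margin is on the change of medium alone. Carried out on this step, the rule gives 9.4 kcal/mol plus 0.8 kcal/mol, that is 10.2 kcal/mol; the barrier computed in the conductor-like model of acetonitrile is 10.6 kcal/mol; the two lie 0.4 kcal/mol apart, outside the margin; without the 0.8 kcal/mol of the rule the gap is 1.2 kcal/mol.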